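`C/[N:3]=[N+:6](\C)[N-:2]C1CC1.[CH:9]#[CH:8]>>C[N:3]1[N:6](C)[N:2](C2CC2)[CH:8]=[CH:9]1`

`C/[N:3]=[N+:6](\C)[N-:2]C(=O)C(F)(F)F.[CH:9]#[CH:8]>>C[N:3]1[N:6](C)[N:2](C(=O)C(F)(F)F)[CH:8]=[CH:9]1`

The two reactions shown share their class: either one, taken from left to right as drawn, is a 1,3-dipolar cycloaddition of an azimine to an alkyne.

The cyclopropyl member and the trifluoroacetyl member share one partner and one chain of atoms. On the left-hand side of each stand two molecules: acetylene, with its triple bond C9-C8, and an open azimine, the chain N3, N6, N2, with a methyl group on N3, a methyl group on N6, a double bond N3-N6, a formal positive charge on N6 and a formal negative charge on N2. On the right-hand side of each stands one molecule, a neutral five-membered ring of N3, N6, N2, C8 and C9. Two bonds are new there: N3-C9 and N2-C8. N3-N6 drops to a single bond, and C9-C8 is drawn as a double bond in the ring where the left-hand side has a triple bond. No link between two atoms is gone from the drawing. The one group changed is the group on N2: the cyclopropyl member carries a three-membered carbon ring there, the trifluoroacetyl member a carbonyl carbon bearing a trifluoromethyl group. In both members that group sits directly on N2, an atom that takes up a new bond, on the left-hand side and on the right-hand side alike, where N2 is a ring atom beside C8.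

At neither level is a structure relaxed again: reactants and products stand as optimised at B3LYP-D3(BJ)/def2-SVP; lower means more negative or less positive, and a lower member is named only where the two differ by more than 1.0 kcal/mol; gas phase and electronic energy are common to the four reaction energies; for both members the reaction energy is taken between the separate, relaxed molecules of the two sides, right-hand side less left-hand side. The cyclopropyl member's reaction energy at M06-2X/def2-TZVP amounts to -54.5 kcal/mol, the trifluoroacetyl member's to -59.5 kcal/mol: the trifluoroacetyl member is lower in reaction energy by 5.0 kcal/mol. At ωB97M-V/def2-TZVP, -56.5 kcal/mol is computed as the reaction energy of the cyclopropyl member, -61.0 kcal/mol as that of the trifluoroacetyl member: a difference of 4.5 kcal/mol, and the trifluoroacetyl member lies lower. The difference, the trifluoroacetyl member's reaction energy less the cyclopropyl member's, is itself a reaction energy: that of a formal exchange, the trifluoroacetyl member's reaction run forwards and the cyclopropyl member's run backwards. Between M06-2X/def2-TZVP and ωB97M-V/def2-TZVP the shifts in reaction energy are -2.0 kcal/mol for the cyclopropyl member, -1.5 kcal/mol for the trifluoroacetyl member; the difference reads -5.0 kcal/mol at M06-2X/def2-TZVP and -4.5 kcal/mol at ωB97M-V/def2-TZVP and so changes by 0.5 kcal/mol. For 590 counted pairs from 390 reactions of the class, the median shift of a reaction energy is 2.8 kcal/mol in size, the median change of a difference 0.3 kcal/mol; eight in ten differences change by 0.7 kcal/mol or less; a lower member can be named at M06-2X/def2-TZVP in 488 pairs: at ωB97M-V/def2-TZVP the same member is lower in 459, the other in none, and the call is too close in 29; this pair is one of the pairs counted for the class. Given a further pair from this class, no correction is applied: the difference at M06-2X/def2-TZVP is taken over at ωB97M-V/def2-TZVP, and eight times out of ten that misses by 0.7 kcal/mol or less; the lower member stays the lower in 459 of 488 pairs that can be ranked; one reaction energy alone shifts by 2.8 kcal/mol in the median, at least double the 0.3 kcal/mol of a difference; the accuracy of either level is not what these counts test. The rule, applied to this pair, misses by 0.5 kcal/mol, within the 0.7 kcal/mol allowed; at M06-2X/def2-TZVP as at ωB97M-V/def2-TZVP, the lower reaction energy belongs to the trifluoroacetyl member.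

How often such an estimate holds was counted on some computed cases of the class; for further cases it may hold less often.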